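Student: How high is the barrier when `C[NH:3][CH2:6][NH:1][O:5][CH:7]=O` falls apart, and how closely can one foresee the transition state from the drawing alone?

A forecaster who saw only the structures reasoned that the lone pair on N3 would attack the formyl carbon C7. The drawing itself tells you what has to happen in `C[NH:3][CH2:6][NH:1][O:5][CH:7]=O>>[O-:5][NH+:1]=[CH2:6].C[NH:3][CH:7]=O`. N3-C7 forms. C7-O5 breaks, and C6-N3 breaks as well. The five atoms N3, C6, N1, O5 and C7 make up the ring in which all this takes place. The products are `C=[NH+][O-]`, drawn with a positive nitrogen next to a negative oxygen, and the formamide `CNC=O`.

On the energy, the forecaster pictured two pulls in opposite directions. It reasoned that turning the formate ester into a formamide should be favourable, and that O5 should leave readily. Against this, it thought that cutting the aminal bond and separating charge without any medium around the molecule would be costly. The forecaster concluded that three bonds changing at once in a five-membered ring would put the barrier well above an easy one.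

On the geometry, the forecaster expected the new bond to be clearly on its way at the saddle point but still longer than an amide bond. It expected the aminal bond to be stretched and weakened but not yet cut. The forecaster judged that making and breaking would each stand near their midpoint, so that the transition state would lie in the middle of the path.

Now to what the calculation gives, geometry before energy. At the start of the path it finds C6-N3 at 1.44 Å at the reactant end of the path and C7-O5 at 1.34 Å. The saddle point then shows lengths of 1.49 Å for N3-C7 and 1.94 Å for C6-N3 and 1.92 Å for C7-O5 at the transition state. For a reference on the new bond, the calculation gives N3-C7 at 1.35 Å at the product end of the path.

To say how far each bond has come we need a measure: bond orders are Wiberg bond orders in the IAO basis and charges are IAO charges, at B3LYP-D3(BJ)/def2-SVP. By this measure the calculation gives a bond order of 0.91 for N3-C7 at the transition state, and N3-C7 has made 69% of its change in bond order. For the ester bond, C7-O5 has made 65% of its change in bond order. For the aminal bond, C6-N3 has made 53% of its change in bond order. Over the set, the three forming and breaking bonds have made 63% of their change in bond order on average. As for the course of the path, along the path the bonds change in one stage.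

The charges speak to the separation that the drawn product displays. On the leaving oxygen the calculation finds O5 with a charge of -0.25 e at the reactant end of the path and then O5 with a charge of -0.49 e at the transition state. On the attacking nitrogen it finds N3 with a charge of -0.40 e at the reactant end of the path and then N3 with a charge of -0.23 e at the transition state.

Your question about the height comes next, and it needs a convention: barriers are counted from the minimum at the reactant end of the path; unless something else is named they are given in electronic energy, in the gas phase, at ωB97M-V/def2-TZVP//B3LYP-D3(BJ)/def2-SVP. The calculation gives a barrier of 44.5 kcal/mol in electronic energy above the minimum at the reactant end of the path at ωB97M-V/def2-TZVP//B3LYP-D3(BJ)/def2-SVP in the gas phase. Across the whole step it gives a reaction energy of 7.7 kcal/mol in electronic energy between the minima at the two ends of the path at ωB97M-V/def2-TZVP//B3LYP-D3(BJ)/def2-SVP in the gas phase.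

That leaves the verdicts, item by item. On the barrier: the blind forecast of 36.0 kcal/mol for the barrier in electronic energy above the minimum at the reactant end of the path at ωB97M-V/def2-TZVP//B3LYP-D3(BJ)/def2-SVP in the gas phase came out 8.5 kcal/mol too low. On the new amide bond: the blind forecast of 1.85 Å for N3-C7 at the transition state came out 0.36 Å too long. On the aminal bond: the forecast of 1.95 Å for C6-N3 came out 0.01 Å too long, which counts as a hit. On the place of the saddle point along the path: the blind forecast that the transition state would be central does not hold: the saddle point is late.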